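`FC(F)c1cccc[n:2]1.[CH2:7]1[O:1][O:3]1`

Look first at what sits on and next to the reacting atoms. N2 is the ring nitrogen of a pyridine, and the ring carbon next to it carries a difluoromethyl group. The partner is a three-membered ring of one carbon and two oxygens. In it, C7 is a methylene carbon, and O1 and O3 are joined to each other and to C7. Here is the step as drawn: `FC(F)c1cccc[n:2]1.[CH2:7]1[O:1][O:3]1>>FC(F)c1cccc[n+:2]1[O-:1].[CH2:7]=[O:3]`. As drawn, from left to right, this step is an oxidation of a pyridine at nitrogen to its N-oxide by a dioxirane. You can read the main changes straight off the drawing: N2-O1 forms, while O1-O3 and O1-C7 break.

What would you expect from the structures alone? The forecaster pictured the lone pair of N2 attacking O1 along the axis of O1-O3. It reasoned that O1-O3 would break as N2-O1 formed. The forecaster reasoned that O1-C7 would no longer be worth keeping once O1 had gone over to N2. It expected that bond to break past the transition state, so the path should run in two stages. The forecaster judged that the transition state should be central. The forecaster reasoned that the weak O1-O3 bond would yield first, so that bond should change before N2-O1. The forecaster thought the difluoromethyl group would make N2 a poorer nucleophile, and it reasoned that this penalty would come on top of the intrinsic barrier of the transfer.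

Now walk the path from the reactant end. Unless the sentence names something else, read every energy as electronic energy at B3LYP-D3(BJ)/def2-SVP in the gas phase and every barrier as measured from the complex of the two partners. Bond orders are Wiberg bond orders in the IAO basis. Keep your eye on N2-O1, O1-O3 and O1-C7. In the calculation, once 4% of the stretch of the path in which the bonds change lies behind, the electronic energy at B3LYP-D3(BJ)/def2-SVP in the gas phase has come to 10.5 kcal/mol above the complex of the two partners; N2-O1 measures 2.18 Å (bond order 0.11), O1-O3 measures 1.57 Å (0.86), O1-C7 measures 1.37 Å (0.96).

Where does the transition state lie? The transition state comes at 44% of the stretch of the path in which the bonds change. And how high is it? The calculation gives a 27.7 kcal/mol barrier at ωB97M-V/def2-TZVP//B3LYP-D3(BJ)/def2-SVP in the gas phase, in electronic energy, above the complex of the two partners, and beside it stands a 19.5 kcal/mol barrier at B3LYP-D3(BJ)/def2-SVP in the gas phase, in electronic energy, above the complex of the two partners. The blind forecast of 15.0 kcal/mol for the barrier in electronic energy above the complex of the two partners at B3LYP-D3(BJ)/def2-SVP in the gas phase lies 4.5 kcal/mol under the calculated value. The blind forecast that the transition state would be central does not hold: the three forming and breaking bonds have made 38% of their change in bond order at the transition state, on average: by that measure (under 40% early, over 60% late) it is early; where it lies on the way, in per cent of the stretch, is another measure.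

Do O1-O3 and O1-C7 change in step? Along the path O1-C7 lags behind O1-O3. O1-O3 is half changed at 39% of the stretch of the path in which the bonds change, and O1-C7 is half changed at 67% of that stretch. Now the sequence of O1-O3 and N2-O1. The blind forecast that O1-O3 would change before N2-O1 along the path stays open: the calculation does not settle it. And what is the overall shape of the path? The forecast that the path would run in two stages does not hold: along the path the bonds change in one stage.

Turn back to N2-O1 and O1-C7, and move on along the path. Once 100% of the stretch of the path in which the bonds change lies behind, the electronic energy at B3LYP-D3(BJ)/def2-SVP in the gas phase has come to 21.1 kcal/mol below the complex of the two partners; N2-O1 measures 1.27 Å (bond order 1.23), O1-O3 measures 2.50 Å (0.05), O1-C7 measures 2.04 Å (0.16). The path goes on beyond the point at 100% of that stretch: the energy there is still 13.5 kcal/mol above the minimum at the product end of the path. The step has a reaction energy of -34.6 kcal/mol at B3LYP-D3(BJ)/def2-SVP in the gas phase, in electronic energy, between the minima at the two ends of the path.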